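`COc1ccc([C:5]2=[CH:3][CH2:9][O:2][C:8](=O)[C@H:7]2C)cc1>>COc1ccc(/[C:5]([CH:3]=[CH2:9])=[CH:7]\C)cc1.O=[C:8]=[O:2]`

`C[C@H:7]1[C:8](=O)[O:2][CH2:9][CH:3]=[C:5]1F>>C/[CH:7]=[C:5](\F)[CH:3]=[CH2:9].O=[C:8]=[O:2]`

The two reactions shown share their class: either one, taken from left to right as drawn, is a retro-hetero-Diels-Alder loss of carbon dioxide from a 3,6-dihydro-2-pyranone to a diene.

In the 4-methoxyphenyl member and the fluoro member alike, the left-hand side is one six-membered ring of the atoms C5, C3, C9, O2, C8 and C7, with a carbonyl oxygen on C8 and a methyl group on C7. C5 and C3 share the double bond of the ring. The right-hand side of each reaction holds two separate molecules: a diene with the chain C7, C5, C3, C9, and carbon dioxide, made of C8, O2 and the carbonyl oxygen. Two ring bonds are gone on that side, C7-C8 and C9-O2, and the ring is open. C7-C5 rises to a double bond, C3-C9 rises to a double bond and O2-C8 rises to a double bond, while C5-C3 drops to a single bond.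

The one group changed from member to member is the substituent on C5: a 4-methoxyphenyl group in the one, a fluoro group in the other. It sits on C5 on both sides, and C5 is itself an atom whose bonds change: a ring atom on the left-hand side, an inner carbon of the diene on the right-hand side. The two bonds that are gone do not touch C5: C7 of C7-C8 stands next to it, and C9 of C9-O2 one atom further off, beyond C3.

Lower means further towards the negative; at 1.0 kcal/mol or less apart, two reaction energies are too close to call; the same structures, those optimised in the gas phase, are used in both media; a reaction energy is, for both members, the difference between the separate, relaxed molecules of the two sides, left-hand side subtracted from right-hand side; what is compared throughout is the electronic reaction energy at B3LYP-D3(BJ)/def2-SVP.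

In the gas phase the 4-methoxyphenyl member shows a reaction energy of 2.5 kcal/mol, the fluoro member one of -1.5 kcal/mol; the difference comes to 4.0 kcal/mol, and the lower value belongs to the fluoro member.

In a conductor-like polarizable continuum model of acetonitrile the reaction energy of the 4-methoxyphenyl member is 6.2 kcal/mol and that of the fluoro member 1.4 kcal/mol; the two differ by 4.8 kcal/mol, with the fluoro member the lower.

The difference, the fluoro member's reaction energy less the 4-methoxyphenyl member's, is itself a reaction energy: that of a formal exchange, the fluoro member's reaction run forwards and the 4-methoxyphenyl member's run backwards.

Putting the conductor-like model of acetonitrile in place of the gas phase shifts the 4-methoxyphenyl member's reaction energy by +3.7 kcal/mol and the fluoro member's by +2.9 kcal/mol; the difference reads -4.0 kcal/mol in the gas phase and -4.8 kcal/mol in the conductor-like model of acetonitrile and so changes by 0.8 kcal/mol.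

For this class the count runs over 300 pairs, which draw on 247 reactions: this change of medium shifts a reaction energy by 3.2 kcal/mol and the difference within a pair by 0.5 kcal/mol, median sizes; in eight pairs out of ten the difference changes by at most 1.0 kcal/mol; for the 215 pairs that can be ranked in the gas phase, the ranking in the conductor-like model of acetonitrile is the same in 198, reversed in 1 and too close to call in 16; that count includes this pair.

Looking ahead to the next pair of this class, take the difference in the conductor-like model of acetonitrile to be its value in the gas phase: within 1.0 kcal/mol of that value eight times out of ten; in 198 of the 215 ranked pairs the lower member stays the same; for a single reaction energy the median shift is 3.2 kcal/mol, two times the difference's 0.5 kcal/mol or more; whether the continuum model is right in itself, these counts do not say.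

Held against that rule, this pair's difference changes by 0.8 kcal/mol, within the rule's 1.0 kcal/mol; the fluoro member stays the lower member, in the gas phase and in the conductor-like model of acetonitrile.

How often such an estimate holds was counted on some computed cases of the class; for further cases it may hold less often.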